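The question is which bonds change in `C[C:8]#[N+:6][CH2-:3].C/[CH:1]=[N:5]/C>>C[C:8]1=[N:6][CH2:3][N:5](C)[C@H:1]1C` and how high the computed barrier of this step stands. In `C[C:8]#[N+:6][CH2-:3]` a methyl group sits on C8, N6 carries the formal positive charge, and C3 is a methylene end with the formal negative charge. In `C/[CH:1]=[N:5]/C` C1 bears a methyl group and a hydrogen, and N5, joined to C1 by a double bond, bears the other methyl group. As drawn, from left to right, this step is a 1,3-dipolar cycloaddition of a nitrile ylide to an imine. Two bonds form: C8-C1 and C3-N5. C1-N5 drops to a single bond. The triple bond of the ylide appears as a double bond in the product, which has no formal charges. The new five-membered ring holds C8, N6, C3, N5 and C1: C1 is now a stereocentre bearing C8, and N5 is an amine nitrogen bearing C3. The geometries come from B3LYP-D3(BJ)/def2-SVP; the barriers, electronic energies in the gas phase, count from the separated molecules. The barrier of this step: 4.7 kcal/mol at B3LYP-D3(BJ)/def2-SVP; 7.0 kcal/mol at ωB97M-V/def2-TZVP; the move, +2.3 kcal/mol. The 30 steps of its class computed alike show +2.3 kcal/mol in the median for that change, eight of ten between +1.9 kcal/mol and +2.9 kcal/mol: this step lies inside that span. The rule to carry over to a next step of this class computed alike: barrier at B3LYP-D3(BJ)/def2-SVP plus the class's median gives the barrier at ωB97M-V/def2-TZVP, within 0.6 kcal/mol for eight of ten or more of the steps counted. This step's own barriers, 4.7 kcal/mol at B3LYP-D3(BJ)/def2-SVP and 7.0 kcal/mol at ωB97M-V/def2-TZVP, differ by 2.3 kcal/mol; adding the median gives 7.0 kcal/mol and leaves 0.0 kcal/mol: within the allowance. This step is itself among the 30 steps counted.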